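`C[C:8]1=[C:4](F)[CH2:3][C:9](=[O:2])[CH2:7]1>>C[C:8]([C:4](F)=[CH2:3])=[CH2:7].[C-:9]#[O+:2]`

`C[C:8]1=[C:4](Cl)[CH2:3][C:9](=[O:2])[CH2:7]1>>C[C:8]([C:4](Cl)=[CH2:3])=[CH2:7].[C-:9]#[O+:2]`

Taken from left to right as drawn, the one reaction is a cheletropic loss of carbon monoxide from a cyclic ketone to a diene and so is the other.

The one change between the two structures is the group on C4: fluorine in the fluoro member, chlorine in the chloro member. On the left-hand side of each reaction stands a five-membered cyclic ketone, with C9 as its carbonyl carbon and a ring double bond between C4 and C8; on the right-hand side stand two separate molecules, an open-chain diene and carbon monoxide. For both members, C3-C9 and C7-C9 are gone on the right. C3-C4 and C8-C7, single on the left, are double on the right; C4-C8, double on the left, is single on the right; C9-O2, double on the left, is triple in carbon monoxide. The changed group stands directly on C4 on both sides, an atom whose bonds change: on the left on a ring atom, where C3 lies between C4 and C9, and on the right on a diene carbon doubly bonded to C3.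

Both reaction energies are defined alike: the difference between the separate, relaxed molecules of the two sides, with the left-hand side subtracted; the reaction energies compared are electronic ones, from the single level B3LYP-D3(BJ)/def2-SVP; the same structures, those optimised in the gas phase, are used in both media; lower means more negative or less positive, and a lower member is named only where the two differ by more than 1.0 kcal/mol.

In the gas phase, 28.2 kcal/mol is computed as the reaction energy of the fluoro member, 31.8 kcal/mol as that of the chloro member: the fluoro member is lower in reaction energy by 3.6 kcal/mol.

The reaction energies in a conductor-like polarizable continuum model of acetonitrile are 30.3 kcal/mol (the fluoro member) and 33.9 kcal/mol (the chloro member): the fluoro member is lower in reaction energy by 3.6 kcal/mol.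

The difference, the chloro member's reaction energy less the fluoro member's, is what a formal exchange would cost or give: the chloro member's reaction forwards together with the fluoro member's backwards.

The fluoro member's reaction energy shifts by +2.1 kcal/mol between the gas phase and the conductor-like model of acetonitrile; the chloro member's shifts by +2.1 kcal/mol: the difference stays at +3.6 kcal/mol, the same to the tenth.

For this class the count runs over 320 pairs, which draw on 264 reactions: one reaction energy shifts by 2.3 kcal/mol and a pair's difference by 0.4 kcal/mol (median sizes); in eight pairs out of ten the difference changes by 0.9 kcal/mol at most; for the 192 pairs that can be ranked in the gas phase, the ranking in the conductor-like model of acetonitrile is the same in 175, reversed in none and too close to call in 17; this pair is part of that count.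

In the case of one more pair from this class, take the difference as it stands in the gas phase and use that value in the conductor-like model of acetonitrile: eight pairs out of ten stay within 0.9 kcal/mol; in 175 of the 192 ranked pairs the lower member stays the same; the 0.4 kcal/mol of a difference compares with 2.3 kcal/mol for a reaction energy on its own: at least double; the counts compare one setting with the other and give no verdict on the continuum model.

In this pair the difference is the same to the tenth at both settings, within the rule's 0.9 kcal/mol; in the gas phase as in the conductor-like model of acetonitrile, the lower reaction energy belongs to the fluoro member.

How often such an estimate holds was counted on some computed cases of the class; for further cases it may hold less often.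

B3LYP-D3(BJ)/def2-SVP puts the gas-phase reaction energies too high: on the same geometries ωB97M-V/def2-TZVP gives +23.1 kcal/mol for the fluoro member and +26.5 kcal/mol for the chloro member.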